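The bonds to be made and broken are named by the atom labels in `[H]/N=[C:4](\[N:1](C)C)[CH2:3][C:7]#C>>N=[C:4]=[CH2:3].C#[C:7][N:1](C)C`. A class here gathers steps in which the same bonds change; in this step a carbon-nitrogen bond forms, a carbon-carbon bond breaks, a carbon-nitrogen bond breaks and a carbon-carbon single bond becomes a double bond; its fellow members are steps that start from one molecule, from two public data sets, recomputed here. The class takes in which changing bonds share an atom and leaves out all else in a structure; in size the members go up to 10 non-hydrogen atoms. The reactant is an amidine. Its central carbon C4 carries three groups: an imine nitrogen, doubly bonded and bearing one hydrogen; the dimethylamino nitrogen N1; and the methylene carbon C3. C3 is bonded in turn to C7, the internal carbon of a terminal alkyne. N1 bears two methyl groups, and C7 bears no hydrogen. One bond forms and two break. N1-C7 forms, joining the dimethylamino nitrogen to the alkyne carbon. C3-C7 breaks, separating the alkyne unit from the methylene carbon. N1-C4 breaks, separating the dimethylamino nitrogen from the amidine carbon. C3-C4 rises to a double bond. At the saddle point the reacting atoms N1, C3, C4 and C7 make up a ring of four atoms. One molecule gives two. One product is a ketenimine, in which C4 has double bonds to the imine nitrogen and to C3, a terminal methylene group. The other is an ynamine, in which the triply bonded C7 now bears the dimethylamino nitrogen N1. The geometries come from B3LYP-D3(BJ)/def2-SVP; the barriers, electronic energies in the gas phase, count from the minimum at the reactant end of the path. This step's barrier is 86.5 kcal/mol at B3LYP/def2-SVP and 84.3 kcal/mol at B3LYP-D3(BJ)/def2-SVP: it moves by -2.2 kcal/mol. The class's own record, 419 steps computed alike: a median move of -0.5 kcal/mol, eight of ten from -1.5 kcal/mol to +0.1 kcal/mol: this step lies under the lower end of that span. The class's median move is small, -0.5 kcal/mol, so it is the allowance that counts; what carries over to a next step computed alike is the barrier at B3LYP/def2-SVP plus the class's median, with an allowance of 1.0 kcal/mol, as an estimate of the barrier at B3LYP-D3(BJ)/def2-SVP: eight of ten or more of the counted steps lay inside. Taken as it is, this step's barrier at B3LYP/def2-SVP misses the one at B3LYP-D3(BJ)/def2-SVP by 2.2 kcal/mol; adding the median gives 86.0 kcal/mol and leaves 1.7 kcal/mol: outside the allowance. This step belongs to the 419 steps counted.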